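Across `C[C:7](CC#N)=[CH2:6].Fc1c(F)c(F)c([C:3](=[O:10])[O:2][OH:5])c(F)c1F>>C[C@@:7]1(CC#N)[CH2:6][O:5]1.Fc1c(F)c(F)c([C:3]([OH:10])=[O:2])c(F)c1F`, C6 is a methylene end bearing two hydrogens, while C7 carries a methyl group and a cyanomethyl group, with the cyano group separated from C7 by one methylene carbon. In the other reactant, a peroxy chain runs from the carbonyl carbon C3 through O2 to O5, and O5 bears H5. C3 also carries the doubly bonded O10 and a pentafluorophenyl ring, with fluorine at each of the five ring carbons not bonded to C3.

As drawn, from left to right, this step is an epoxidation of an alkene by a peracid (the Prilezhaev reaction).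

The alkene `[CH2:6]=[C:7](C)CC#N` brings the double bond C6-C7, and the peracid `[O:10]=[C:3]([O:2][OH:5])c1c(F)c(F)c(F)c(F)c1F` brings the chain of C3, O2, O5 and H5. As drawn, three bonds form and two break. O5 is the atom that changes its partners: O5-O2 breaks and O5-H5 breaks, while C6-O5 forms and C7-O5 forms. H5 passes to the carbonyl oxygen, where H5-O10 forms. C6-C7 drops to a single bond. In the peracid part, O2-C3 rises to a double bond and C3-O10 drops to a single bond, so the carbonyl double bond now lies on the other oxygen.

New in the product `C[C@@:7]1(CC#N)[CH2:6][O:5]1` is a three-membered ring of C6, C7 and O5; C7 is now a stereocentre bearing the methyl and cyanomethyl groups, and C6 keeps its two hydrogens. The second product, `[O:2]=[C:3]([OH:10])c1c(F)c(F)c(F)c(F)c1F`, is a carboxylic acid, with the former H5 on O10.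

Barriers from the separated molecules, in electronic energy, in the gas phase, on geometries optimised at B3LYP-D3(BJ)/def2-SVP. -4.4 kcal/mol: by so much this step's barrier moves from B3LYP/def2-SVP, 14.1 kcal/mol, to B3LYP-D3(BJ)/def2-SVP, 9.7 kcal/mol. Over 176 steps of the class, computed alike, that change has a median of -4.4 kcal/mol; its middle eight tenths run from -5.4 kcal/mol to -3.5 kcal/mol: this step lies inside that span. Add the class's median to a barrier at B3LYP/def2-SVP: in eight of ten or more of these steps the sum lay within 1.0 kcal/mol of the barrier at B3LYP-D3(BJ)/def2-SVP; on a next step of the class allow for as much. For this step the sum is 9.7 kcal/mol and the barrier at B3LYP-D3(BJ)/def2-SVP 9.7 kcal/mol: 0.0 kcal/mol apart, within the allowance; without the median added the miss is 4.4 kcal/mol; this step is one of the 176 steps counted.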